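Which bonds are new on the product side of this step, which are gone, and what stands on the atoms that react? In `c1ccc(O[C:4]([CH:6]=[C:9]=[O:3])=[O:7])cc1`, C4 bears a phenoxy group and a doubly bonded O7, and its neighbour is C6, a carbon with one hydrogen that is doubly bonded to C9 in a ketene unit ending in O3. In `C[C:5](CF)=[O:2]`, the ketone carbon C5 bears a methyl group and a fluoromethyl group and is doubly bonded to O2. The product side is `C[C@@:5]1(CF)[O:7][C:4](Oc2ccccc2)=[CH:6][C:9](=[O:3])[O:2]1`. The step drawn here, read from left to right, is a [4+2] cycloaddition of an alpha-oxoketene with a carbonyl compound to a 1,3-dioxin-4-one.

Two bonds form, both between the two molecules: O7-C5 joins the ester carbonyl oxygen to the ketone carbon, and C9-O2 joins the central ketene carbon to the ketone oxygen. No atom leaves either molecule, and no bond is gone outright. O7-C4 drops to a single bond, C5-O2 drops to a single bond, and C6-C9 drops to a single bond, while C4-C6 rises to a double bond. The ring that closes has six members: the ketene molecule supplies O7, C4, C6 and C9, and the ketone supplies C5 and O2. On the product side, C4 is a ring alkene carbon bearing the phenoxy group, and C9 is the ring carbonyl carbon, with O3 outside the ring. C5 now carries two ring oxygens, O7 and O2, beside its methyl and fluoromethyl groups, and the product is drawn with one defined configuration at this centre.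

One set of geometries, optimised at B3LYP-D3(BJ)/def2-SVP, serves both levels; the energies are electronic, in the gas phase; a reaction energy is the difference between the separate, relaxed molecules of the two sides. From M06-2X/def2-TZVP to ωB97M-V/def2-TZVP this step's reaction energy goes from -19.8 kcal/mol to -18.5 kcal/mol: the reaction energy shifts by +1.3 kcal/mol. In this class, with 473 steps counted, the shift has a median of +1.9 kcal/mol, eight of ten from +1.2 kcal/mol to +2.5 kcal/mol; this step is among those counted and lies inside that span. With a further step of this class in hand, its reaction energy at M06-2X/def2-TZVP plus 1.9 kcal/mol stands for the one at ωB97M-V/def2-TZVP, with a margin of 0.7 kcal/mol (how far the span above reaches from its median); the margin tells how well the one level can stand in for the other in this class, not how accurate either is. On this step: -19.8 kcal/mol plus 1.9 kcal/mol gives -17.9 kcal/mol; the value computed at ωB97M-V/def2-TZVP is -18.5 kcal/mol; 0.6 kcal/mol apart, inside the margin.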